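`F[C@@H:6]([CH2:4][CH:5]=[CH2:2])[C:9](c1ccccc1)=[CH2:3]`

Let us look first at what sits on the reacting carbons. C6 carries a fluorine and a hydrogen, and its neighbour C9 carries a phenyl group. C3 is a methylene end on C9. On the other arm, C4 is a methylene joined to C5, and C2 is the methylene end of that vinyl group. We write the whole step on the board: `F[C@@H:6]([CH2:4][CH:5]=[CH2:2])[C:9](c1ccccc1)=[CH2:3]>>F/[CH:6]=[C:9](\c1ccccc1)[CH2:3][CH2:2][CH:5]=[CH2:4]`. Reading across, C4-C6 breaks and C2-C3 forms, while C5-C4 and C6-C9 each rise to a double bond and C2-C5 and C9-C3 each drop to a single bond.

The step drawn here, read from left to right, is a Cope rearrangement.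

What should the groups do? The forecaster reasoned that the phenyl group on C9 should stabilize partial radical character at the central carbons. It expected the fluorine on C6 to have only a weak effect. The barrier should then lie noticeably below that of the unsubstituted hexadiene. For the two ends of the step, the forecaster reasoned that a more substituted conjugated alkene should favour the product. It expected some cost from moving the fluorine from a saturated carbon onto an alkene carbon. The net change should run downhill.

Now we need energies, so we fix the convention: the setting, unless another is named: electronic energy, ωB97M-V/def2-TZVP//B3LYP-D3(BJ)/def2-SVP, the gas phase, with a barrier measured from the reactant at its lowest located minimum. At the saddle point, the reacting atoms form a ring of six atoms in a chair. How high does it stand? The calculation gives us a barrier that comes to 39.4 kcal/mol in electronic energy above the reactant at its lowest located minimum at ωB97M-V/def2-TZVP//B3LYP-D3(BJ)/def2-SVP in the gas phase. The blind forecast of 29.0 kcal/mol for the barrier in electronic energy above the reactant at its lowest located minimum at ωB97M-V/def2-TZVP//B3LYP-D3(BJ)/def2-SVP in the gas phase lies 10.4 kcal/mol under the calculated value.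

Let us walk through the other kinds of energy. With the zero-point term in place, we have a barrier that comes to 39.2 kcal/mol in electronic energy with zero-point energy above the reactant at its lowest located minimum at ωB97M-V/def2-TZVP//B3LYP-D3(BJ)/def2-SVP in the gas phase. Enthalpy comes next, as a barrier that comes to 38.4 kcal/mol in enthalpy above the reactant at its lowest located minimum at ωB97M-V/def2-TZVP//B3LYP-D3(BJ)/def2-SVP in the gas phase. Moving to free energy, we write down a barrier that comes to 40.7 kcal/mol in free energy (harmonic, 1 atm) above the reactant at its lowest located minimum at ωB97M-V/def2-TZVP//B3LYP-D3(BJ)/def2-SVP in the gas phase. The treatment of the low modes gives a barrier that comes to 40.3 kcal/mol in free energy (low modes after Grimme, 1 atm) above the reactant at its lowest located minimum at ωB97M-V/def2-TZVP//B3LYP-D3(BJ)/def2-SVP in the gas phase.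

The standard state names the reference to which a free energy refers, and for dissolved species that reference is a fixed concentration of solute in place of a fixed gas pressure. With that reference, the harmonic treatment brings us to a barrier that comes to 40.7 kcal/mol in free energy (harmonic, 1 M) above the reactant at its lowest located minimum at ωB97M-V/def2-TZVP//B3LYP-D3(BJ)/def2-SVP in the gas phase. Grimme's treatment of the low modes then stands at a barrier that comes to 40.3 kcal/mol in free energy (low modes after Grimme, 1 M) above the reactant at its lowest located minimum at ωB97M-V/def2-TZVP//B3LYP-D3(BJ)/def2-SVP in the gas phase.

That leaves where the step leads. The two ends show a reaction energy of 1.0 kcal/mol in electronic energy between the minima at the two ends of the path at B3LYP-D3(BJ)/def2-SVP in the gas phase. They also show a reaction energy of 1.9 kcal/mol in electronic energy between the minima at the two ends of the path at ωB97M-V/def2-TZVP//B3LYP-D3(BJ)/def2-SVP in the gas phase. The step has a reaction energy of 1.9 kcal/mol in electronic energy between the reactant and the product, each at its lowest located minimum at ωB97M-V/def2-TZVP//B3LYP-D3(BJ)/def2-SVP in the gas phase. The blind forecast of -5.0 kcal/mol for the reaction energy in electronic energy between the reactant and the product, each at its lowest located minimum at ωB97M-V/def2-TZVP//B3LYP-D3(BJ)/def2-SVP in the gas phase lies 6.9 kcal/mol under the calculated value.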